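`CO[C:9][O:1]C.CS(=O)(=O)[C:5](C)=[CH2:6]`

Two methoxy groups sit on C9 of `CO[C:9][O:1]C`, one of them bound through O1, and C9 bears no hydrogen and has only these two bonds. The second reactant, `CS(=O)(=O)[C:5](C)=[CH2:6]`, is a methyl sulfone with a carbon-carbon double bond: C5 carries a methyl group and a methylsulfonyl group bound through sulfur, while C6 is a methylene end with two hydrogens. Neither molecule bears a formal charge as drawn. The whole step reads `CO[C:9][O:1]C.CS(=O)(=O)[C:5](C)=[CH2:6]>>CO[C@:9]1([O:1]C)[CH2:6][C@@:5]1(C)S(C)(=O)=O`. The step drawn here, read from left to right, is an addition of a singlet carbene to an alkene (cyclopropanation). The product side holds a single molecule, `COC1(OC)C[C@@]1(C)S(C)(=O)=O`, which contains a three-membered ring of carbon atoms. Every atom of both reactants stands in it. The new bonds are C9-C6 and C9-C5, and both start from the same carbon and reach the two ends of the alkene. C6-C5 drops to a single bond. No pair of atoms bonded on the reactant side is left unbonded on the product side. C9 passes from two bonds to four. The alkene has no stereocentre, whereas C5 in the product carries four different groups, and the drawing specifies one configuration there. Both reaction energies are taken between the separate, relaxed molecules of the two sides, the reactant side's energy being taken off the product side's; everything here is at B3LYP-D3(BJ)/def2-SVP in the gas phase, the geometries and harmonic frequencies too; the class is one in which two molecules become one; 298.15 K, every species an ideal gas at 1 atm. The correction of this step is +17.0 kcal/mol: its reaction energy is -45.1 kcal/mol in electronic energy and -28.1 kcal/mol in free energy. Two molecules end as one, so free motion has turned into vibration: the entropy term alone comes to +14.2 kcal/mol; the rest of the correction, +2.8 kcal/mol, is zero-point energy and thermal enthalpy. Across all classes, over 22,021 computed steps in which two molecules become one (none larger than 28 non-hydrogen atoms), the median of the corrections is +18.1 kcal/mol and four in five fall between +16.1 kcal/mol and +19.7 kcal/mol; so a step of no known class is estimated by its electronic reaction energy plus 18.1 kcal/mol, with 2.0 kcal/mol as the margin. The margin is too narrow for some kinds of joining, though, whose correction is only about 15 kcal/mol. The 134 steps counted for this class have their median correction at +16.7 kcal/mol, and four in five of the corrections lie between +16.1 kcal/mol and +17.2 kcal/mol; this step lies inside that range. The class's rule gives a further step's reaction energy in free energy as its electronic reaction energy plus 16.7 kcal/mol, give or take 0.6 kcal/mol (how far that range reaches from its median); such a margin covers the correction alone and says nothing of how accurate either reaction energy is. This step by the coarser rule: -27.0 kcal/mol, against -28.1 kcal/mol from the calculation, a gap of 1.1 kcal/mol, inside that rule's margin of 2.0 kcal/mol. The class's rule on this step: -45.1 kcal/mol plus 16.7 kcal/mol gives -28.4 kcal/mol, 0.3 kcal/mol from the computed -28.1 kcal/mol, inside the class's margin of 0.6 kcal/mol; of the two the class's rule lands nearer.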